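How far does the barrier of this amide's step move between two kinds of calculation, and what do I allow for on a next step of its kind?

Read the drawing, `C[C:6](=[O:7])[NH:5][C:2](C)(C)C>>[H]/[N:5]=[C:6](\C)[O:7][C:2](C)(C)C`, at its reacting atoms: a tert-butyl group sits on N5 through its central carbon C2, a methyl group sits on C6, and N5 also carries one hydrogen. In this step a carbon-oxygen bond forms, a carbon-nitrogen bond breaks, a carbon-nitrogen single bond becomes a double bond and a carbon-oxygen double bond becomes a single bond; the steps of its class, steps that start from one molecule, taken from two public data sets and computed anew, all share this pattern of bonds between the same elements. In the steps of one class the same bonds change and the same ones share an atom; the members have at most 10 non-hydrogen atoms.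

The reactant is a secondary amide: C6 is the carbonyl carbon, doubly bonded to O7 and singly bonded to N5, and O7 is a terminal oxygen with no further substituent. C2 is a saturated carbon, and its only heteroatom partner is N5. In this step the tert-butyl group passes from nitrogen to oxygen within the one molecule: C2-N5 breaks and C2-O7 forms, while N5-C6 rises to a double bond and C6-O7 drops to a single bond. At the saddle point C2, N5, C6 and O7 form a ring of four atoms. The product is an imidate ester: O7 now bears C2 and C6, and N5 bears C6 through its new double bond and a lone hydrogen.

Counted from the minimum at the reactant end of the path: electronic energies, gas phase, geometries from B3LYP-D3(BJ)/def2-SVP throughout. At M06-2X/def2-TZVP this step's barrier is 74.8 kcal/mol, at ωB97M-V/def2-TZVP 71.6 kcal/mol: a move by -3.2 kcal/mol. For that change the class's median is -2.3 kcal/mol over 122 steps computed alike; eight of ten lie between -3.6 kcal/mol and -1.6 kcal/mol; this step lies inside that span. The barrier at ωB97M-V/def2-TZVP of a next step computed alike is estimated by its barrier at M06-2X/def2-TZVP with the class's median added, give or take 1.3 kcal/mol: it held in eight of ten or more of these steps. This step's own barriers, 74.8 kcal/mol at M06-2X/def2-TZVP and 71.6 kcal/mol at ωB97M-V/def2-TZVP, differ by 3.2 kcal/mol; adding the median gives 72.5 kcal/mol and leaves 0.9 kcal/mol: within the allowance. This step belongs to the 122 steps counted.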